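What is the barrier of the step `Fc1c(F)c(F)c([N:9]=[N+:6]=[N-:8])c(F)c1F.O=[N+]([O-])[CH:7]=[CH2:2]>>O=[N+]([O-])[C@H:7]1[N:9](c2c(F)c(F)c(F)c(F)c2F)[N:6]=[N:8][CH2:2]1`, and how does that number change with the level of theory?

As drawn, the nitro group sits on C7 and its neighbour C2 is a methylene end. The pentafluorophenyl group sits on N9, N6 is the central azide nitrogen, and N8 is the terminal one. The new bonds N9-C7 and N8-C2 close a five-membered ring.

The step drawn here, read from left to right, is a 1,3-dipolar cycloaddition of an azide to an alkene.

The forecaster reasoned that the nitro group would strongly lower the acceptor orbital of the alkene. It judged that effect to be the main accelerating factor. The forecaster reasoned that the pentafluorophenyl group would slightly slow the step by making N8 a weaker nucleophile. The forecaster assumed that losing the delocalization of the azide would cost some energy. For the overall change, the forecaster reasoned that two new bonds would replace the alkene pi bond and the delocalized pi system of the azide. The forecaster concluded that the step should be clearly exothermic.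

Unless something else is named, barriers are counted from the separated molecules and given in electronic energy, in the gas phase, at ωB97M-V/def2-TZVP//B3LYP-D3(BJ)/def2-SVP. The calculation gives a barrier of 14.9 kcal/mol in electronic energy above the separated molecules at ωB97M-V/def2-TZVP//B3LYP-D3(BJ)/def2-SVP in the gas phase. The blind forecast of 15.0 kcal/mol for the barrier in electronic energy above the separated molecules at ωB97M-V/def2-TZVP//B3LYP-D3(BJ)/def2-SVP in the gas phase proved 0.1 kcal/mol too high, which counts as a hit.

The same saddle point can also be quoted at other levels. Keeping the structures of the saddle point and of the minima on both sides as B3LYP-D3(BJ)/def2-SVP gave them, the barrier in electronic energy above the separated molecules in the gas phase is 8.5 kcal/mol at B3LYP-D3(BJ)/def2-SVP, 15.7 kcal/mol at B3LYP/6-31G(d), 12.9 kcal/mol at ωB97X-D/def2-SVP and 14.9 kcal/mol at ωB97M-V/def2-TZVP. The shifts start from the level that supplied the geometries. Going from B3LYP-D3(BJ)/def2-SVP to B3LYP/6-31G(d)//B3LYP-D3(BJ)/def2-SVP, in electronic energy in the gas phase, raises the barrier, counted from the separated molecules, by 7.2 kcal/mol. Likewise, going from B3LYP-D3(BJ)/def2-SVP to ωB97X-D/def2-SVP//B3LYP-D3(BJ)/def2-SVP, in electronic energy in the gas phase, raises the barrier, counted from the separated molecules, by 4.4 kcal/mol.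

The step leads to `O=[N+]([O-])[C@@H]1CN=NN1c1c(F)c(F)c(F)c(F)c1F`. The path has a reaction energy of -19.6 kcal/mol in electronic energy between the minima at the two ends of the path at B3LYP-D3(BJ)/def2-SVP in the gas phase. The same path has a reaction energy of -25.3 kcal/mol in electronic energy between the minima at the two ends of the path at ωB97M-V/def2-TZVP//B3LYP-D3(BJ)/def2-SVP in the gas phase. The separate molecules give a reaction energy of -32.1 kcal/mol in electronic energy between the separate, relaxed molecules of the two sides at ωB97M-V/def2-TZVP//B3LYP-D3(BJ)/def2-SVP in the gas phase. The blind forecast of -30.0 kcal/mol for the reaction energy in electronic energy between the separate, relaxed molecules of the two sides at ωB97M-V/def2-TZVP//B3LYP-D3(BJ)/def2-SVP in the gas phase proved 2.1 kcal/mol too high.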